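Which bonds have to be made and broken in this step, and between which atoms: `C/[N:4]=[C:6](\c1cc(F)cc(F)c1)[O:9][C:8](C)=O>>C[N:4]([C:6](c1cc(F)cc(F)c1)=[O:9])[C:8](C)=O`?

As drawn, from left to right, this step is a Mumm rearrangement.

Start with the two bonds that are made and broken. N4-C8 forms, and O9-C8 breaks. C8 is the carbonyl carbon of an acetyl group, so the acetyl group changes its point of attachment: in the reactant it hangs on O9, and in the product it hangs on N4. Two further bonds change, both at C6. C6-O9 rises to a double bond, and C6-N4 drops to a single bond.

Now look at what stands at each reacting atom in the reactant. N4 bears a methyl group and is joined to C6 by a double bond. C6 bears O9 and an aryl group, a six-membered carbon ring with two fluorine atoms, each meta to C6. O9 is a singly bonded oxygen that bridges C6 and C8. C8 bears a methyl group, a doubly bonded oxygen and O9. The aryl group, the methyl group on N4 and the methyl group on C8 appear unchanged on both sides of the arrow. Reactant and product contain the same atoms, so one molecule gives one molecule.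

The product is an imide: N4 now bears three carbon atoms, namely its methyl carbon, C6 and C8, and O9 is the carbonyl oxygen of C6.

Barriers from the reactant at its lowest located minimum, in electronic energy, in the gas phase, on geometries optimised at B3LYP-D3(BJ)/def2-SVP. This step's barrier reads 22.3 kcal/mol at M06-2X/def2-TZVP and 20.3 kcal/mol at ωB97M-V/def2-TZVP, a move by -2.0 kcal/mol. Over 110 steps of the class, computed alike, that change has a median of -2.6 kcal/mol; its middle eight tenths run from -2.9 kcal/mol to -2.1 kcal/mol: this step lies over the upper end of that span. The barrier at M06-2X/def2-TZVP with the class's median added came within 0.5 kcal/mol of the barrier at ωB97M-V/def2-TZVP in eight of ten or more of these steps: allow for as much on a next step of the class. For this step the sum did not come within the allowance: 19.7 kcal/mol, 0.6 kcal/mol from its barrier at ωB97M-V/def2-TZVP; taken as it is, the barrier at M06-2X/def2-TZVP misses that at ωB97M-V/def2-TZVP by 2.0 kcal/mol; this step is one of the 110 steps counted.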